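The forecaster could see the drawn structures, the bonds that change, the level and the medium, and it could see no number of the calculation. The reaction as drawn is `C[C:1](=[O:6])/[CH:9]=[C:8](/c1ccc(C(F)(F)F)cc1)[CH3:4]>>C/[C:1]([OH:6])=[CH:9]/[C:8](c1ccc(C(F)(F)F)cc1)=[CH2:4]`.

C1 carries a methyl group and the carbonyl oxygen O6, and it is joined through C9 to C8. C8 bears the aryl ring with its trifluoromethyl group, and it also bears the methyl carbon C4. H4 starts on C4 and ends on O6: the H4-O6 bond forms and the H4-C4 bond breaks. Along the chain the drawing moves its double bonds: C4-C8 rises to a double bond, C8-C9 drops to a single bond, C9-C1 rises to a double bond and C1-O6 drops to a single bond. As drawn, from left to right, this step is a [1,5] sigmatropic shift of hydrogen from a methyl group, cis to the carbonyl group, to the oxygen of an enone or enal, giving a dienol.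

What would somebody with only these drawings make of the step? From the structures one would expect the step to be clearly uphill, because an enol should lie above the ketone it comes from; the forecaster mistakenly put this down to a weak oxygen-hydrogen bond, when the main cause is the loss of the strong carbon-oxygen double bond. The forecaster reasoned that a product above the reactant should make the transition state resemble the product. It expected a late transition state, with H4 closer to O6 than the midpoint of the transfer. The H4-C4 bond should be stretched well past its normal length at that point. The forecaster mistook the methyl carbon-hydrogen bond, which is allylic and so activated, for an unactivated one, and judged that breaking it would be the costly part of the step.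

How high is the barrier, then? Barriers are counted from the minimum at the reactant end of the path; unless something else is named they are given in electronic energy, in the gas phase, at ωB97M-V/def2-TZVP//B3LYP-D3(BJ)/def2-SVP. In the calculation, keeping the structures of the saddle point and of the minima on both sides as B3LYP-D3(BJ)/def2-SVP gave them, the barrier in electronic energy above the minimum at the reactant end of the path in the gas phase is 26.3 kcal/mol at B3LYP-D3(BJ)/def2-SVP, 27.3 kcal/mol at B3LYP-D3(BJ)/def2-TZVP, 25.1 kcal/mol at PBE0-D3(BJ)/def2-TZVP, 29.2 kcal/mol at ωB97X-D/def2-TZVP and 28.9 kcal/mol at ωB97M-V/def2-TZVP. The blind forecast of 41.0 kcal/mol for the barrier in electronic energy above the minimum at the reactant end of the path at ωB97M-V/def2-TZVP//B3LYP-D3(BJ)/def2-SVP in the gas phase came out 12.1 kcal/mol too high.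

Does the surrounding medium move this barrier? Going from the gas phase to the SMD (solvation model based on density) continuum model of acetonitrile at B3LYP-D3(BJ)/def2-SVP, in electronic energy, raises the barrier, counted from the reactant at its lowest located minimum, by 1.3 kcal/mol. Going from the gas phase to the SMD (solvation model based on density) continuum model of toluene at B3LYP-D3(BJ)/def2-SVP, in electronic energy, moves the barrier, counted from the reactant at its lowest located minimum, by 0.7 kcal/mol, which counts as about the same.

Where does the far end of the path lie? Between the ketone and the dienol the calculation places a reaction energy in electronic energy between the minima at the two ends of the path at ωB97M-V/def2-TZVP//B3LYP-D3(BJ)/def2-SVP in the gas phase that comes to 8.7 kcal/mol.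

What happens to the two bonds to H4? The carbon side shows H4-C4 at 1.09 Å at the reactant end of the path and H4-C4 at 1.39 Å at the transition state. The forecast of 1.36 Å for H4-C4 came out 0.03 Å too short, which counts as a hit. On the oxygen side the computed path holds H4-O6 at 0.97 Å at the product end of the path and H4-O6 at 1.24 Å at the transition state. The forecast of 1.24 Å for H4-O6 came out exactly right, which counts as a hit.

By bond order is meant the Wiberg bond order in the IAO basis, by charge the IAO charge, at B3LYP-D3(BJ)/def2-SVP. The charges come next, at the atoms that hand over and receive the hydrogen. The migrating hydrogen carries 0.17 e on H4 at the reactant end of the path, then 0.27 e on H4 at the transition state. The carbon it leaves carries -0.41 e on C4 at the reactant end of the path, then -0.46 e on C4 at the transition state. The receiving oxygen carries -0.42 e on O6 at the reactant end of the path, then -0.43 e on O6 at the transition state.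

The last question concerns the look of the transition state. The two bonds to H4 appear as H4-C4 with a bond order of 0.43 and H4-O6 with a bond order of 0.42. Along the chain between C4 and O6 stand C4-C8 with a bond order of 1.34 and C9-C1 with a bond order of 1.36. Beside them come C8-C9 with a bond order of 1.36 and C1-O6 with a bond order of 1.41.

How far has each bond of the transfer come? H4-C4 stands at 55% of its change in bond order, and H4-O6 stands at 50% of its change in bond order. On average the two forming and breaking bonds stand at 53% of their change in bond order. Taking the pair side by side, at the transition state, H4-C4 and H4-O6 are about equally far along. Seen as a whole, the path runs in one stage. The blind forecast that the transition state would be late does not hold: this is a central transition state.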